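`CCC(=O)[C@:5]1(C)[CH2:6][CH:9]=[N:2]1`

C6-C5, C6-C9, C9-N2 and N2-C5 are the four bonds that have to change in `CCC(=O)[C@:5]1(C)[CH2:6][CH:9]=[N:2]1>>CCC(=O)/[C:5](C)=[N:2]\[CH:9]=[CH2:6]`. The reactant is a ring in which C5, C6, C9 and N2 are joined in a closed loop, with a double bond between C9 and N2. C5 is the ring carbon that holds the nitrogen by a single bond, and it carries a methyl group and a propanoyl group, whose ketone carbonyl stands directly on C5. C6 is a ring methylene next to C5, and C9 bears one hydrogen. No pair of atoms that starts apart ends up joined. C6-C5 breaks and the ring opens. C9-N2 drops to a single bond. N2-C5 rises to a double bond, and C6-C9 rises to a double bond, leaving C6 as the methylene end of an open chain.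

A card (the numbers of one class's reactions, counted together) of this reaction's class rests on 46 reactions that we have computed ourselves; each is, as drawn, a four-electron ring opening of a 1-azetine; these reactions all start from a 1-azetine with a methoxy or phenyl group at position 2 and a group at position 4, or a 4-methyl-1-azetine with a second group at position 4; the card takes, of each reaction, the path that forms the new carbon-nitrogen double bond in the (Z) form. The setting: electronic energy, ωB97M-V/def2-TZVP//B3LYP-D3(BJ)/def2-SVP, the gas phase; a barrier is measured from the minimum at the reactant end of the path. On the card the middle eight tenths of the barriers run from 35.7 kcal/mol to 41.6 kcal/mol, around a median of 37.6 kcal/mol. The card's test on itself: each member is left out in turn and given the median of the others; the mean absolute error is 1.8 kcal/mol, and 65% of the estimates lie within two kcal/mol. The card's estimate for this reaction, made without it, comes to 37.7 kcal/mol. Computed for this reaction itself, the barrier is 30.2 kcal/mol. Against the card's middle eight tenths this barrier lies under the span's lower end. The estimate came out 7.5 kcal/mol too high, a miss larger than the card's mean error of 1.8 kcal/mol. At the saddle point, in eight of ten of the card's reactions C6-C5 measures between 2.15 Å and 2.19 Å; the card's estimate is 2.17 Å, the calculated length 2.13 Å.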